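`COC(=O)[C:6](C(C)=O)=[N+:9]=[N-:8].C[C:4]#[C:7]c1ncco1`

Two carbonyl groups, those of a methyl ester and an acetyl group, flank the diazo carbon C6, and a methyl group and an oxazole ring stand at the two ends of the alkyne C7-C4 in the step `COC(=O)[C:6](C(C)=O)=[N+:9]=[N-:8].C[C:4]#[C:7]c1ncco1>>COC(=O)[C@:6]1(C(C)=O)[N:9]=[N:8][C:4](C)=[C:7]1c1ncco1`.

The step drawn here, read from left to right, is a 1,3-dipolar cycloaddition of a diazo compound to an alkyne.

The diazo compound, `COC(=O)[C:6](C(C)=O)=[N+:9]=[N-:8]`, holds a chain of three atoms, C6, N9 and N8, drawn with a double bond from C6 to N9 and another from N9 to N8, with a formal positive charge on N9 and a formal negative charge on the terminal atom N8. C6 carries no hydrogen: its other two bonds go to the ester carbonyl carbon and the acetyl carbonyl carbon. The alkyne, `C[C:4]#[C:7]c1ncco1`, is internal: C4 carries the methyl group, and C7 is bonded to the oxazole carbon that stands between the ring oxygen and the ring nitrogen.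

Two bonds form, C6-C7 and N8-C4, and each joins one end of the diazo chain to one alkyne carbon. C6 meets the carbon that bears the oxazole, and N8 meets the carbon that bears the methyl group. C6-N9 drops to a single bond, and C7-C4 drops to a double bond. The product, `COC(=O)[C@:6]1(C(C)=O)[N:9]=[N:8][C:4](C)=[C:7]1c1ncco1`, contains a new five-membered ring of C6, N9, N8, C4 and C7, and its formal charges are gone. C6 is now a saturated stereocentre bearing the ester, the acetyl group, N9 and C7, while N9 and N8 are joined by a double bond within the ring.

Geometries from B3LYP-D3(BJ)/def2-SVP; on them electronic energies in the gas phase, barriers from the complex of the two partners. -2.5 kcal/mol: by so much this step's barrier moves from M06-2X/def2-TZVP, 34.8 kcal/mol, to ωB97M-V/def2-TZVP, 32.3 kcal/mol. The median move among 54 steps of its class computed alike is -1.5 kcal/mol; eight of ten of those steps lie between -2.1 kcal/mol and -1.1 kcal/mol: this step lies under the lower end of that span. For a next step computed alike expect the barrier at ωB97M-V/def2-TZVP within 0.6 kcal/mol of its barrier at M06-2X/def2-TZVP plus the class's median: in eight of ten cases or more a counted step stayed within the allowance. By themselves this step's two barriers differ by 2.5 kcal/mol; after the median is added the sum, 33.3 kcal/mol, stands 1.0 kcal/mol away, outside the allowance. This step is one of the 54 steps counted.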